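How far along its path does the saddle point of `CC(=O)[C:8]#[N+:7][N-:9]C.COC(=O)[C:3]#[N:5]>>COC(=O)[c:3]1[n:9](C)[n:7][c:8](C(C)=O)[n:5]1` lie?

Let us start with what the drawing carries at the reacting atoms, one atom at a time. One molecule is `CC(=O)[C:8]#[N+:7][N-:9]C`. C8 stands at one end of its three-atom unit, and it bears an acetyl group, attached through the carbonyl carbon. Next to C8 sits N7, which has no substituent of its own and carries the formal positive charge. N7 is bonded to N9, the other end of the unit, which bears a methyl group and carries the formal negative charge. The other molecule is `COC(=O)[C:3]#[N:5]`. C3 bears a methyl ester group, attached through its carbonyl carbon, and N5 is the bare nitrogen end of the cyano group, with no substituent at all. So both ends of the three-atom unit carry a group, while of the two atoms of the cyano group, one carries a group and one carries none.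

The step drawn here, read from left to right, is a 1,3-dipolar cycloaddition of a nitrile imine to a nitrile.

Now let us go through the bonds. Two bonds form: C8-N5 joins the acetyl-bearing carbon to the bare nitrogen, and N9-C3 joins the methyl-bearing nitrogen to the ester-bearing carbon. No bond is drawn as breaking: every pair of atoms bonded in the two molecules stays bonded. What alters in the drawing is the multiplicity: C8-N7 is drawn triple in the one molecule and N5-C3 triple in the other, and in the product both are bonds of the ring. The formal charges on N7 and N9 are gone from the drawing of the product.

The product is `COC(=O)[c:3]1[n:9](C)[n:7][c:8](C(C)=O)[n:5]1`, a five-membered ring of three nitrogens and two carbons. Walk round it and the groups are easy to place. C3, with the ester, stands between N9 and N5. C8, with the acetyl group, stands between N7 and N5. N9 keeps its methyl group, and N7 and N5 are ring nitrogens with no substituent.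

At the saddle point, how far have C8-N5 and N9-C3 come?

A bond's progress is the share made of its change in Wiberg bond order from end to end of the path; the energies, electronic, in the gas phase, at B3LYP-D3(BJ)/def2-SVP, count from the complex of the two partners. 9.2 kcal/mol up to the saddle point, -78.3 kcal/mol from end to end of the path. At the saddle point C8-N5 measures 2.11 Å (bond order 0.27) and N9-C3 measures 2.31 Å (bond order 0.18). The 63 steps of its class, computed alike, have a median of 17% for how far the two forming bonds have come at the saddle point, and eight of ten lie between 16% and 18%; here it is 17% on the mean: this step lies at that median. Halved at the median of their reaction energies, -79.2 kcal/mol, these steps show a median of 17% at the saddle points of the more downhill half and of 17% in the other half: within a point of each other: in this class the two halves do not part; this step is of the less downhill half. Three classes computed alike, in the order of their median reaction energies, each with that median and with the median of how far the bonds have come at its saddle points: this step's own class, 63 steps: -79.2 kcal/mol, 17%; 72 steps of the kind a 1,3-dipolar cycloaddition of a nitrone to an imine: -11.8 kcal/mol, 44%; 227 steps of the kind a loss of carbon monoxide from a pyrrole-2,3-dione to an imidoylketene: +38.0 kcal/mol, 74%. On a next step of this step's class allow for one point to either side of the class's median: eight of ten or more of its steps lie within that. At the more reliable ωB97M-V/def2-TZVP the median reaction energy for the loss of carbon monoxide from a pyrrole-2,3-dione to an imidoylketene would be about +29 kcal/mol in place of +38.0 kcal/mol.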